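`O=[C:8]1[CH2:7][C@H:2](c2ccc(C(F)(F)F)cc2)[O:4]1`

C7-C2 and O4-C8 are the bonds to break in `O=[C:8]1[CH2:7][C@H:2](c2ccc(C(F)(F)F)cc2)[O:4]1>>O=[C:8]=[CH2:7].FC(F)(F)c1ccc([CH:2]=[O:4])cc1`, while C7-C8 and C2-O4 each rise to a double bond. The step drawn here, read from left to right, is a [2+2] cycloreversion of a beta-lactone to a ketene and a carbonyl compound.

On the left stands one molecule, `O=[C:8]1[CH2:7][C@H:2](c2ccc(C(F)(F)F)cc2)[O:4]1`, whose ring has four members. The right side holds two molecules, the ketene `[CH2:7]=[C:8]=O` and the aldehyde `[O:4]=[CH:2]c1ccc(C(F)(F)F)cc1`. Atoms C7 and C8 leave in the ketene, and atoms C2 and O4 leave in the aldehyde. No new pair of atoms is joined anywhere in this step: each double bond of the product side is built on a bond that the ring already has as a single bond. C8 is the carbonyl carbon of the lactone, and it becomes the central carbon of the ketene. C7 is the methylene carbon of the ring, and it becomes the methylene end of the ketene. O4 is the ring oxygen of the lactone, and it becomes the carbonyl oxygen of the aldehyde. C2 becomes the aldehyde carbon. In the reactant C2 is a stereocentre, drawn with a defined configuration, and that stereocentre is gone on the product side. C2 also bears one hydrogen and an aryl group. That aryl group is a phenyl ring, and its trifluoromethyl group stands para to C2.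

Both reaction energies are differences between the separate, relaxed molecules of the two sides, product side less reactant side; a single level serves throughout, B3LYP-D3(BJ)/def2-SVP in the gas phase, for geometries and harmonic frequencies too; in this class one molecule becomes two; 298.15 K, every species an ideal gas at 1 atm. The electronic reaction energy of this step, 27.1 kcal/mol, becomes 10.6 kcal/mol in free energy: the correction amounts to -16.5 kcal/mol. The entropy term alone comes to -12.6 kcal/mol: two molecules move and turn freely where one did, and what was vibration is now free motion; the remaining -3.9 kcal/mol of the correction comes from zero-point energy and thermal enthalpy. Class aside, over 8,144 computed steps in which one molecule becomes two, none larger than 24 non-hydrogen atoms, the corrections have their median at -15.1 kcal/mol; -17.1 kcal/mol to -13.3 kcal/mol holds four in five; where no class is known, take 15.1 kcal/mol off the electronic reaction energy and keep a margin of 2.0 kcal/mol. The margin is too narrow for some kinds of splitting, though, which take off about 18 kcal/mol. For the 167 steps counted in this class alone the correction has a median of -17.5 kcal/mol and spans -18.4 kcal/mol to -16.9 kcal/mol in four cases of five; this step's own correction lies over that range. With the class known, take 17.5 kcal/mol off a further step's electronic reaction energy to get the one in free energy, with a margin of 0.9 kcal/mol (how far that range reaches from its median); a margin here is on the correction alone, not on the reaction energy's own accuracy. Here the rule by the count of molecules yields 12.0 kcal/mol and the calculation 10.6 kcal/mol: a gap of 1.4 kcal/mol, inside that rule's margin of 2.0 kcal/mol. By the class's rule the estimate is 27.1 kcal/mol less 17.5 kcal/mol, or 9.6 kcal/mol: a gap of 1.0 kcal/mol to the computed 10.6 kcal/mol, outside that rule's margin of 0.9 kcal/mol; on this step the class's rule is the closer of the two.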